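In `[CH:7]#[N+:3][CH2-:1].C[C:9](C)=[CH:4]C(F)F>>C[C:9]1(C)[CH2:1][N:3]=[CH:7][C@@H:4]1C(F)F`, the bonds C7-C4 and C1-C9 have to form, the triple bond C7-N3 drops to a double bond, and the alkene bond C4-C9 drops to a single bond. The step drawn here, read from left to right, is a 1,3-dipolar cycloaddition of a nitrile ylide to an alkene. The three-atom unit C7, N3, C1 carries a formal positive charge on N3 and a formal negative charge on C1. In the alkene, C9 bears two methyl groups, while C4 bears one hydrogen and the difluoromethyl group. The new bonds join C7 to the hydrogen-bearing carbon C4 and C1 to the dimethyl-substituted carbon C9. The product `CC1(C)CN=C[C@@H]1C(F)F` is a five-membered ring that holds one nitrogen and a carbon-nitrogen double bond.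

How high is the saddle point between these structures? From which starting point is that height counted? And how does the number move when the same geometries are taken to other levels? The level is ωB97M-V/def2-TZVP//B3LYP-D3(BJ)/def2-SVP in the gas phase, the energies are given in electronic energy and a barrier is counted from the separated molecules, unless something else is named. For the saddle point of this step, the calculation gives an 8.0 kcal/mol barrier in electronic energy above the separated molecules at ωB97M-V/def2-TZVP//B3LYP-D3(BJ)/def2-SVP in the gas phase. The reactant end of the path is a complex of the two partners, a minimum that serves as a starting point of its own. From this minimum, the climb to the same saddle point is a 12.2 kcal/mol barrier in electronic energy above the complex of the two partners at ωB97M-V/def2-TZVP//B3LYP-D3(BJ)/def2-SVP in the gas phase. How far apart do the two zeros lie? Counted from the complex of the two partners the barrier in electronic energy at B3LYP-D3(BJ)/def2-SVP in the gas phase is 6.2 kcal/mol higher than counted from the separated molecules. One caution: in a basis of this size each partner borrows the other's basis functions once the two are close, which lowers the complex and the transition state by a few kcal/mol against the separated molecules (basis-set superposition).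

Now the level changes while the structures stay the same. On the geometries optimised at B3LYP-D3(BJ)/def2-SVP, the saddle point's and those of the minima on both sides, the barrier in electronic energy above the separated molecules in the gas phase comes to 4.5 kcal/mol at B3LYP-D3(BJ)/def2-SVP, 10.9 kcal/mol at B3LYP/6-31G(d), 7.8 kcal/mol at M06-2X/def2-TZVP, 3.6 kcal/mol at PBE0-D3(BJ)/def2-SVP and 8.0 kcal/mol at ωB97M-V/def2-TZVP. How does each value stand against the one from the level of the geometry itself? Taking the values one at a time, going from B3LYP-D3(BJ)/def2-SVP to B3LYP/6-31G(d)//B3LYP-D3(BJ)/def2-SVP, in electronic energy in the gas phase, raises the barrier, counted from the separated molecules, by 6.4 kcal/mol. Likewise, going from B3LYP-D3(BJ)/def2-SVP to M06-2X/def2-TZVP//B3LYP-D3(BJ)/def2-SVP, in electronic energy in the gas phase, raises the barrier, counted from the separated molecules, by 3.3 kcal/mol. Last, going from B3LYP-D3(BJ)/def2-SVP to PBE0-D3(BJ)/def2-SVP//B3LYP-D3(BJ)/def2-SVP, in electronic energy in the gas phase, moves the barrier, counted from the separated molecules, by 0.9 kcal/mol: the two values count as about the same.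

One question remains: where does the step lead? The reaction shows a -71.6 kcal/mol reaction energy in electronic energy between the minima at the two ends of the path at ωB97M-V/def2-TZVP//B3LYP-D3(BJ)/def2-SVP in the gas phase. The same path has a -63.3 kcal/mol reaction energy in electronic energy between the minima at the two ends of the path at B3LYP-D3(BJ)/def2-SVP in the gas phase.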